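In `C[C:5](=[O:4])[CH:7]=[C:6]=[O:3].Br[C:1]#[CH:2]>>C[c:5]1[o:4][c:1](Br)[cH:2][c:6](=[O:3])[cH:7]1` the bonds to make are O4-C1 and C6-C2, and the drawing marks none to break. As drawn, from left to right, this step is a [4+2] cycloaddition of an alpha-oxoketene with an alkyne to a 4H-pyran-4-one. The ketene `C[C:5](=[O:4])[CH:7]=[C:6]=[O:3]` has C6 double-bonded to O3 and to C7; C7 carries one hydrogen and an acetyl group, whose carbonyl is C5-O4 and whose methyl stands on C5. The alkyne `[CH:2]#[C:1]Br` is bromoacetylene: C1 bears the bromine and C2 the hydrogen. O4 bonds to C1 and C6 bonds to C2, which closes the six-membered ring of `C[c:5]1[cH:7][c:6](=[O:3])[cH:2][c:1](Br)[o:4]1`, made up of O4, C1, C2, C6, C7 and C5. C1-C2 drops to a double bond. O4-C5 drops to a single bond, as does C7-C6, and C5-C7 rises to a double bond. In the ring, O4 has the bromine-bearing C1 on one side and the methyl-bearing C5 on the other. Barriers are heights above the separated molecules; every barrier here is an electronic energy at B3LYP-D3(BJ)/def2-SVP; the geometries are those optimised in the gas phase, and a solvent model enters by single-point energies on them. This step's barrier stands at 15.5 kcal/mol in the gas phase and at 18.3 kcal/mol in a conductor-like polarizable continuum model of acetonitrile; that makes a shift of +2.8 kcal/mol. In the class as counted, 277 steps, the same change of medium shifts the barrier by +2.6 kcal/mol in the median, and by +1.4 kcal/mol to +3.3 kcal/mol in eight of ten; this step belongs to those counted and lies within that span. Turning to a further step of this class, add 2.6 kcal/mol to its barrier in the gas phase to estimate the one in the conductor-like model of acetonitrile; the margin that goes with the estimate is 1.2 kcal/mol, the farthest that the span runs from its median; that margin is on the change of medium alone. With this step's own numbers the rule reads 15.5 kcal/mol plus 2.6 kcal/mol, or 18.1 kcal/mol; the calculation in the conductor-like model of acetonitrile gives 18.3 kcal/mol, a distance of 0.2 kcal/mol, inside the margin; the barrier in the gas phase, left as it is, lies 2.8 kcal/mol from the value computed in the conductor-like model of acetonitrile. On the same geometries the more reliable ωB97M-V/def2-TZVP gives this step a gas-phase barrier of 23.6 kcal/mol.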